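Start with what is drawn. The reactant `N[CH:7](O)[CH:6](N)[NH:2][CH3:9]` is a short chain. C7 carries an amino group and a hydroxyl group. Its neighbour C6 carries an amino group of its own and the nitrogen N2, and N2 bears the methyl carbon C9, one of whose hydrogens is H9. The products are `N[CH-:6][NH+:2]=[CH2:9]`, drawn with a negative carbon C6 next to a positive N2, and `N[CH2:7]O`. Three changes can be read off these drawings. C7-C6 breaks, C9-H9 breaks, and C7-H9 forms. The reacting atoms H9, C9, N2, C6 and C7 make a ring of five atoms at the transition state.

What would one expect from the structures alone? The forecaster reasoned that the electron pair of the breaking carbon-carbon bond would stay on C6. It reasoned that C7 would then be left short of electrons, and that the amino and hydroxyl groups on C7 could support it with their lone pairs. The forecaster pictured H9 moving across as a hydride only once C7 had become cationic. So the carbon-carbon cleavage was expected to come ahead of the hydrogen transfer, and the path was expected to run in two stages through a single transition state. The forecaster thought that splitting a chain into a charge-separated fragment without any surrounding medium should cost a lot of energy, and that the transition state should therefore look like the products, which means late. For the height of the barrier, the forecaster argued that a heterolytic cleavage joined to a hydrogen shift across a ring of only five atoms should be costly, and that the groups on C7 and C6 should relieve only part of that cost.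

Now the path itself. Two conventions apply throughout: the level is B3LYP-D3(BJ)/def2-SVP in the gas phase and the energies are given in electronic energy, unless something else is named; a barrier is counted from the minimum at the reactant end of the path; and the bond orders are of Wiberg's kind, in the IAO basis.

The place to look near the reactant end is the carbon-carbon bond, together with the distance of H9 from C7. 1% into the stretch of the path in which the bonds change, the electronic energy at B3LYP-D3(BJ)/def2-SVP in the gas phase stands at 23.8 kcal/mol above the minimum at the reactant end of the path; C7-H9 is 2.52 Å long (bond order 0.01), C7-C6 is 1.83 Å long (0.81), C9-H9 is 1.10 Å long (0.94).

Where does the top of the path lie? The transition state comes at 75% of the stretch of the path in which the bonds change. On the position: the blind forecast that the transition state would be late does not hold: judged by how far the bond changes have come, the transition state is central. For the state of the three bonds at that point, at the transition state, C7-C6 is further along than C7-H9, and C7-C6 is further along than C9-H9 at the transition state.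

For the top itself the calculation gives a barrier in electronic energy above the minimum at the reactant end of the path at B3LYP-D3(BJ)/def2-SVP in the gas phase that comes to 69.0 kcal/mol. A second treatment on the same geometries gives a barrier in electronic energy above the minimum at the reactant end of the path at ωB97M-V/def2-TZVP//B3LYP-D3(BJ)/def2-SVP in the gas phase that comes to 77.0 kcal/mol. On the height: the blind forecast of 52.0 kcal/mol for the barrier in electronic energy above the minimum at the reactant end of the path at B3LYP-D3(BJ)/def2-SVP in the gas phase lies 17.0 kcal/mol under the calculated value.

What remains is to see where H9 ends up and what is left between C7 and C6 at the product end. 99% into the stretch of the path in which the bonds change, the electronic energy at B3LYP-D3(BJ)/def2-SVP in the gas phase stands at 52.8 kcal/mol above the minimum at the reactant end of the path; C7-H9 is 1.10 Å long (bond order 0.87), C7-C6 is 2.77 Å long (0.03), C9-H9 is 1.91 Å long (0.06).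

Two questions about the course of the path are still to be answered. On its shape: the blind forecast that the path would run in two stages does not hold: the path has a single stage. On the sequence of the carbon-carbon cleavage and the new bond to hydrogen: the forecast that C7-C6 would change before C7-H9 along the path has the numbers leaning in its favour: they put C7-C6 ahead, though not by enough on every measure for a firm call.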